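I begin with what the forecaster had in hand. It had the structures, the list of bonds that change, the level, the medium and the question. It had no number from the calculation. The step as drawn: `c1ccc([C:6]2=[CH:9][CH2:1]C[CH2:7]2)nc1>>c1ccc([C:6]2=[CH:7]C[CH:1]=[CH:9]2)nc1.[H][H]`.

The step drawn here, read from left to right, is a loss of dihydrogen from a five-membered ring (a 1,4-elimination across the ring).

I read the drawing. The ring has five members. C6 carries the pyridyl group. C6 and C9 share the double bond. C1 is joined to C9, and C7 is joined to C6. H1 sits on C1 and H7 sits on C7. So C1-H1 breaks, H7-C7 breaks and H7-H1 forms. C7-C6 rises to a double bond, C9-C1 rises to a double bond, and C6-C9 drops to a single bond. I commit to that reading.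

Now the forecaster's reasoning. The forecaster reasoned that two carbon-hydrogen bonds would have to stretch before the new bond repaid much of the cost. It thought the small ring would hold the two hydrogens apart. The forecaster argued that the pyridyl group would help modestly through conjugation with the developing diene. It expected the elimination to stay uphill. The forecaster reasoned that such a step should have its transition state beyond the midpoint. It expected the two carbon-hydrogen bonds to be well extended there. It expected the distance between the hydrogens to be only somewhat longer than in free dihydrogen. The forecaster guessed one value for the barrier, one for C1-H1 and one for H7-H1. It guessed that the transition state would be late.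

Now the calculation. The saddle point carries a single imaginary frequency of 1366i cm-1. I trust that as the right structure to read, and the path has a single stage.

I begin with the lengths, bond by bond. The path opens with C1-H1 at 1.11 Å at the reactant end of the path. The saddle point then has C1-H1 at 1.59 Å at the transition state. The forecast of 1.45 Å for C1-H1 was 0.14 Å too short.

The partner bond opens with H7-C7 at 1.11 Å at the reactant end of the path. The saddle point has H7-C7 at 1.56 Å at the transition state.

Now the pair of hydrogens. The path closes with H7-H1 at 0.76 Å at the product end of the path. Back at the saddle point I find H7-H1 at 0.98 Å at the transition state. The forecast of 0.98 Å for H7-H1 was exactly right, which counts as a hit.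

Lengths are settled, so I turn to electrons. Bond orders are Wiberg bond orders in the IAO basis and charges are IAO charges, at B3LYP-D3(BJ)/def2-SVP. I watch the hydrogens. One runs from H7 with a charge of 0.13 e at the reactant end of the path to H7 with a charge of 0.02 e at the transition state. The other runs from H1 with a charge of 0.12 e at the reactant end of the path to H1 with a charge of 0.01 e at the transition state.

How far has each bond come? The bond order of H7-C7 at the transition state, 0.40, and that of C1-H1, 0.38, are about the same. The new bond stands as H7-H1 with a bond order of 0.49 at the transition state. Around the ring I read C7-C6 with a bond order of 1.33, C9-C1 with a bond order of 1.41 and C6-C9 with a bond order of 1.42.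

I put these on a common scale. C1-H1 stands at 59% of its change in bond order. H7-C7 stands at 57% of its change in bond order. H7-H1 stands at 49% of its change in bond order. C1-H1 and H7-C7 are about equally far along at the transition state, and along the path C1-H1 and H7-C7 change together. On average the three forming and breaking bonds stand at 55% of their change in bond order at the transition state, with a synchronicity of 0.94 at the transition state. The blind forecast that the transition state would be late does not hold: the transition state is central.

That leaves the energy. Unless something else is named, an energy here is a free energy (harmonic, 1 atm) at ωB97X-D/def2-TZVP on geometries from B3LYP-D3(BJ)/def2-SVP in the gas phase, and a barrier is counted from the reactant at its lowest located minimum. Between the two ends of the step stands a reaction energy of 18.4 kcal/mol in free energy (harmonic, 1 atm) between the separate, relaxed molecules of the two sides at ωB97X-D/def2-TZVP//B3LYP-D3(BJ)/def2-SVP in the gas phase.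

Next, the medium. Going from the gas phase to the SMD (solvation model based on density) continuum model of acetonitrile at B3LYP-D3(BJ)/def2-SVP, in electronic energy, moves the barrier, counted from the reactant at its lowest located minimum, by 0.3 kcal/mol, which counts as about the same. For the other solvent, going from the gas phase to the SMD (solvation model based on density) continuum model of toluene at B3LYP-D3(BJ)/def2-SVP, in electronic energy, moves the barrier, counted from the reactant at its lowest located minimum, by 0.1 kcal/mol, which counts as about the same.

How high is the pass itself? Keeping the structures of the saddle point and of the minima on both sides as B3LYP-D3(BJ)/def2-SVP gave them, the barrier in free energy (harmonic, 1 atm) above the reactant at its lowest located minimum in the gas phase is 56.3 kcal/mol at B3LYP-D3(BJ)/def2-SVP, 61.2 kcal/mol at B3LYP/6-31G(d), 61.1 kcal/mol at M06-2X/6-311+G(d,p), 56.3 kcal/mol at PBE0-D3(BJ)/def2-TZVP and 61.6 kcal/mol at ωB97X-D/def2-TZVP. The blind forecast of 57.0 kcal/mol for the barrier in free energy (harmonic, 1 atm) above the reactant at its lowest located minimum at ωB97X-D/def2-TZVP//B3LYP-D3(BJ)/def2-SVP in the gas phase was 4.6 kcal/mol too low.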